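`C[C:7](=O)[OH:2].C/[CH:1]=[CH:4]\N`

Which bonds have to be made and broken among C7, O2, C4 and C1 in `C[C:7](=O)[OH:2].C/[CH:1]=[CH:4]\N>>C[C:7](=O)[C@@H:4](N)[C@@H:1](C)[OH:2]`? In this step, as in every member of its class, a carbon-carbon bond forms, a carbon-oxygen bond forms, a carbon-oxygen bond breaks and a carbon-carbon double bond becomes a single bond; the members are steps that start from two molecules, all from a public data set and recomputed here. The class takes in which changing bonds share an atom and leaves out all else in a structure; in size the members go up to 10 non-hydrogen atoms.

What are the two molecules? The one on the left is acetic acid. Its carbonyl carbon, C7, bears a methyl group, a doubly bonded oxygen and the hydroxyl oxygen O2, which carries a hydrogen. The other is an alkene whose double bond joins C1 and C4. C1 bears a methyl group and a hydrogen; C4 bears an amino group and a hydrogen. The methyl and amino groups are drawn cis across the double bond.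

Which atom takes which partner? C7-C4 forms, linking the carbonyl carbon of the acid to the carbon with the amino group. O2-C1 forms, placing the hydroxyl oxygen on the carbon with the methyl group. C7-O2 breaks, and C4-C1 drops to a single bond.

What shape do the reacting atoms take at the saddle point? There C7, C4, C1 and O2 form a ring of four atoms.

What is new in the product? It is an open-chain ketone. C4 now bears C7, C1, the amino group and a hydrogen; C1 bears C4, the hydroxyl group, the methyl group and a hydrogen. Both C4 and C1 are drawn as stereocentres.

Measured from the separated molecules, the two barriers share one level, B3LYP-D3(BJ)/def2-SVP, which also gave geometries and harmonic frequencies; each gas counts as ideal, 1 atm, 298.15 K; in this class two molecules meet at the saddle point. The Gibbs free energy of activation is the electronic barrier plus the changes in zero-point energy and thermal enthalpy, plus the entropy term, which is minus the temperature times the change in entropy. This step has an electronic barrier of 56.7 kcal/mol; in free energy it stands at 70.6 kcal/mol: a correction of +13.9 kcal/mol. +14.6 kcal/mol is the entropy term by itself: where two molecules moved and turned freely, one unit does so at the saddle point, and the rest has become vibration.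

+12.6 kcal/mol is the median correction over 170 of the class's steps, and +9.8 kcal/mol to +14.2 kcal/mol holds four in five of them; the step told here lies inside that range. An estimate for a further step of the class: its electronic barrier and 12.6 kcal/mol on top, give or take 2.8 kcal/mol; at least four counted steps in five bear that out. For this step the sum is 69.3 kcal/mol, the computed barrier 70.6 kcal/mol: a gap of 1.3 kcal/mol, inside the margin.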